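The bonds to be made and broken stand in the reaction as drawn, `C[O:7][C:8][CH2:5]c1ccccc1Cl>>C[O:7]/[CH:8]=[CH:5]/c1ccccc1Cl`: H5-C8 forms and H5-C5 breaks.

As drawn, from left to right, this step is a 1,2-shift of hydrogen in a singlet carbene.

What is the reactant, `C[O:7][C:8][CH2:5]c1ccccc1Cl`? It is a carbene with no formal charge on any atom, and C8 is the carbene carbon. As drawn, C8 has two bonds, one to O7 and one to C5, and it bears no hydrogen. O7 is the oxygen of a methoxy group, so it is bonded to C8 and to a methyl carbon.

What sits at the other reacting carbon? C5 is a saturated carbon with four substituents: C8, H5, a second hydrogen and an aromatic ring. That ring is a benzene ring with chlorine on the ring carbon next to the one bonded to C5, which makes the group an ortho-chlorophenyl group.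

Which hydrogen is involved? The two hydrogens on C5 are equivalent as drawn, and the one that moves is called H5. The second hydrogen remains on C5.

What happens to the bond between oxygen and the carbene carbon? O7-C8 is drawn as a single bond on both sides of the arrow.

What is new in the product, `C[O:7]/[CH:8]=[CH:5]/c1ccccc1Cl`? C5-C8 rises to a double bond. C8 now bears the former H5, the methoxy group and the double bond, and C5 bears the ortho-chlorophenyl group, its second hydrogen and the double bond. The methoxy group and the ring are drawn trans across that double bond.

Geometries from B3LYP-D3(BJ)/def2-SVP; on them electronic energies in the gas phase, barriers from the reactant at its lowest located minimum. From B3LYP-D3(BJ)/def2-SVP to B3LYP-D3(BJ)/def2-TZVP this step's barrier goes from 19.4 kcal/mol to 20.7 kcal/mol: by +1.3 kcal/mol. Of its class 117 steps are computed alike: for them that move has a median of +1.0 kcal/mol, and eight of ten lie between +0.3 kcal/mol and +1.8 kcal/mol: this step lies inside that span. For a next step of this class computed alike: add the class's median to the barrier at B3LYP-D3(BJ)/def2-SVP and allow for 0.8 kcal/mol: in eight of ten or more of these steps the sum lay that near the barrier at B3LYP-D3(BJ)/def2-TZVP. This step's own sum, 20.4 kcal/mol, misses its barrier at B3LYP-D3(BJ)/def2-TZVP by 0.3 kcal/mol: within the allowance; without the median added the miss is 1.3 kcal/mol; this step is one of the 117 steps counted.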